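What could the forecaster see? It had the drawn structures and the two bonds that change, and the reaction reads: `COC(=O)c1sc2ccc[n:6]c2c1Nc1ccc(cc1N)OC.[CH3:2][Br:5]>>s1c2c([n+:6]([CH3:2])ccc2)c(Nc2ccc(cc2N)OC)c1C(OC)=O.[Br-:5]`. The step is a substitution of halide by the ring nitrogen of a pyridine-type ring. N6-C2 forms and C2-Br5 breaks. On the right N6 bears a positive formal charge and Br5 stands alone as bromide. Hidden from the forecaster were every energy and every length of the calculation.

What can such a reader go on? The forecaster reasoned that two neutral molecules turning into a cation and an anion would make the step strongly uphill in character. It expected a late transition state with C2-Br5 well stretched and N6-C2 fairly advanced. How willing is the nucleophile? The forecaster judged N6 a fairly good nucleophile. It reasoned that the secondary amine on the neighbouring thiophene carbon would donate electron density into the ring system. It assumed that a small methyl would meet only a mild penalty from the arylamino group beside N6. The forecaster reasoned that joining two molecules into one would add a free energy cost to the electronic barrier.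

Three quantities have to be known: the height of the barrier and the two lengths at the transition state. The origin of energies and structures is a neural network potential, OrbMol v2. Numbers mean gas-phase free energy (low modes after Grimme, 1 atm and 298 K), measured from the isolated molecules, unless noted.

How high, then, is the barrier? The calculation arrives at a 41.0 kcal/mol barrier. The blind guess of 29.0 kcal/mol for the barrier came out 12.0 kcal/mol too low. The barrier belongs to one starting conformer.

What is the arrangement around C2 at the transition state? The computed structure has an angle N6-C2-Br5 of 174° at the saddle. Wiberg bond orders and charges are from GFN2-xTB. How far has each bond changed there? That structure carries an N6-C2 bond order of 0.46 at the saddle and a C2-Br5 bond order of 0.46.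

What of the length of the forming bond? The calculation pairs N6-C2 at 1.47 Å in the path's last minimum with an N6-C2 distance of 1.90 Å at the transition state. The forecast of 1.97 Å for N6-C2 ended up 0.07 Å too long.

And the breaking bond? Here the computed structures set C2-Br5 at 1.94 Å at the reactant end beside C2-Br5 at 2.55 Å in the transition state. The guess of 2.55 Å for C2-Br5 proved right to the printed digit. The potential approximates ωB97M-V/def2-TZVPD.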